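In `C1COC([C:3]#[N+:9][CH-:7]/[CH:8]=[CH:6]\[CH3:10])O1>>C1COC(/[CH:3]=[N:9]/[CH:7]=[CH:8]\[CH:6]=[CH2:10])O1`, the left side shows C3 triply bonded to N9, which carries the formal positive charge, while C7 next to it carries the formal negative charge. C3 also bears a five-membered ring with two oxygen atoms, and the ring carbon attached to C3 is the one bonded to both oxygens. C3 holds no hydrogen on this side. From C7 the chain runs through the double bond between C8 and C6 to the methyl carbon C10, and H10 sits on that methyl group. On the right side the former H10 stands on C3, C3 is doubly bonded to N9, and the formal charges are gone. So H10-C10 breaks and H10-C3 forms. In the same step C10-C6 rises to a double bond, C8-C7 rises to a double bond, and C6-C8 drops to a single bond. The step drawn here, read from left to right, is a [1,6] shift of hydrogen from a methyl group, cis to the dipole on the far carbon of the vinyl group, to the nitrile carbon of a C-vinyl nitrile ylide, giving a 2-azatriene.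

The saddle point and the minima on both sides were optimised at B3LYP-D3(BJ)/def2-SVP, and every other level in this discussion is a single point on those geometries. How high is the barrier of this step at each level, and how far does the number differ from one level to another? What energy separates the two ends of the path?

Here the level is B3LYP-D3(BJ)/def2-SVP in the gas phase, energies are told in electronic energy and a barrier is measured from the minimum at the reactant end of the path, save where something else is named. The shifts come first, one functional after another.

From B3LYP-D3(BJ)/def2-SVP to M06-2X/def2-TZVP//B3LYP-D3(BJ)/def2-SVP the barrier, counted from the minimum at the reactant end of the path, rises by 3.3 kcal/mol; both barriers are in electronic energy in the gas phase. The next single point keeps that basis set and changes the functional. From B3LYP-D3(BJ)/def2-SVP to PBE0-D3(BJ)/def2-TZVP//B3LYP-D3(BJ)/def2-SVP the barrier, counted from the minimum at the reactant end of the path, falls by 1.4 kcal/mol; both barriers are in electronic energy in the gas phase. Another functional on the same basis set comes third. From B3LYP-D3(BJ)/def2-SVP to ωB97M-V/def2-TZVP//B3LYP-D3(BJ)/def2-SVP the barrier, counted from the minimum at the reactant end of the path, rises by 2.8 kcal/mol; both barriers are in electronic energy in the gas phase. The remaining shift belongs to a level with a basis set of another family. From B3LYP-D3(BJ)/def2-SVP to ωB97X-D/6-311+G(d,p)//B3LYP-D3(BJ)/def2-SVP the barrier, counted from the minimum at the reactant end of the path, rises by 1.8 kcal/mol; both barriers are in electronic energy in the gas phase.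

The barriers themselves come in the same order, opening with the level of the geometries and closing with one further level. The barrier in electronic energy above the minimum at the reactant end of the path in the gas phase, always with the saddle point and the minima on both sides as optimised at B3LYP-D3(BJ)/def2-SVP, comes to 10.9 kcal/mol at B3LYP-D3(BJ)/def2-SVP, 14.2 kcal/mol at M06-2X/def2-TZVP, 9.5 kcal/mol at PBE0-D3(BJ)/def2-TZVP, 13.7 kcal/mol at ωB97M-V/def2-TZVP, 12.7 kcal/mol at ωB97X-D/6-311+G(d,p) and 12.0 kcal/mol at ωB97X-D/def2-SVP.

Now the two ends of the path, in the same order of levels. The step starts from a reaction energy that comes to -17.3 kcal/mol between the minima at the two ends of the path, in electronic energy at B3LYP-D3(BJ)/def2-SVP in the gas phase. The first single point gives a reaction energy that comes to -20.3 kcal/mol between the minima at the two ends of the path, in electronic energy at M06-2X/def2-TZVP//B3LYP-D3(BJ)/def2-SVP in the gas phase. Next stands a reaction energy that comes to -18.4 kcal/mol between the minima at the two ends of the path, in electronic energy at PBE0-D3(BJ)/def2-TZVP//B3LYP-D3(BJ)/def2-SVP in the gas phase. Then comes a reaction energy that comes to -22.0 kcal/mol between the minima at the two ends of the path, in electronic energy at ωB97M-V/def2-TZVP//B3LYP-D3(BJ)/def2-SVP in the gas phase. The list goes on with a reaction energy that comes to -20.8 kcal/mol between the minima at the two ends of the path, in electronic energy at ωB97X-D/6-311+G(d,p)//B3LYP-D3(BJ)/def2-SVP in the gas phase. It closes with a reaction energy that comes to -19.3 kcal/mol between the minima at the two ends of the path, in electronic energy at ωB97X-D/def2-SVP//B3LYP-D3(BJ)/def2-SVP in the gas phase.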